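Two bonds have to be made in `c1ccc([C:9]#[N+:6][S-:1])cc1.Fc1ccccc1[C:2]#[CH:7]>>Fc1ccccc1-[c:2]1[s:1][n:6][c:9](-c2ccccc2)[cH:7]1`: C9-C7 and S1-C2, and no bond has to be broken outright. The step drawn here, read from left to right, is a 1,3-dipolar cycloaddition of a nitrile sulfide to an alkyne. One molecule, `c1ccc([C:9]#[N+:6][S-:1])cc1`, is benzonitrile sulfide. Its S1 is a terminal sulfur with a formal negative charge, bonded to N6 alone; N6 has a formal positive charge and is joined to C9 by a triple bond, and C9 carries an unsubstituted phenyl group. The other molecule, `Fc1ccccc1[C:2]#[CH:7]`, is an arylalkyne with a triple bond between C2 and C7. C7 is the terminal alkyne carbon and bears one hydrogen. C2 bears a phenyl ring with a fluorine on the ring carbon next to the one attached to C2. The new bond C9-C7 links the phenyl-bearing carbon of the nitrile sulfide to the hydrogen-bearing alkyne carbon, and the new bond S1-C2 links the sulfur to the alkyne carbon with the fluorophenyl group. The triple bonds C9-N6 and C7-C2 are each drawn as a ring bond in the product `Fc1ccccc1-[c:2]1[s:1][n:6][c:9](-c2ccccc2)[cH:7]1`, an isothiazole, whose five-membered ring runs S1, N6, C9, C7, C2. That product carries no formal charge on S1 or N6. As its zero a barrier has the separated molecules; the barriers told here are electronic energies, all at B3LYP-D3(BJ)/def2-SVP; nothing was optimised in a solvent model: the gas-phase geometries are kept, and the energy in such a model is computed on them as they are. This step has a barrier of 6.6 kcal/mol in the gas phase and one of 7.9 kcal/mol in a conductor-like polarizable continuum model of toluene, and the shift is +1.3 kcal/mol. With 413 steps of this class counted, eight of ten shifts lie from +1.0 kcal/mol to +2.0 kcal/mol, around a median of +1.3 kcal/mol; this step is one of the counted; it lies within that span. With a further step of the class in view, the barrier in the gas phase plus 1.3 kcal/mol serves as the estimate of the one in the conductor-like model of toluene; the margin that goes with the estimate is 0.7 kcal/mol (so far does the span reach from its median); the margin takes up the spread of the shift: how near a continuum model comes to a real solvent is another matter; the margin of this class is larger than half of its median shift (0.7 kcal/mol against 1.3 kcal/mol): in eight of ten counted steps the barrier shifts the same way, by +1.0 kcal/mol at one end and +2.0 kcal/mol at the other. For the step at hand, 6.6 kcal/mol plus 1.3 kcal/mol gives 7.9 kcal/mol, the very value computed in the conductor-like model of toluene, to the tenth; with nothing added the gap would be 1.3 kcal/mol.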